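Let us begin with the bonds that have to be made and broken, and for that you need the labelled reaction in front of you: `[CH:8]#[N+:3][CH2-:4].CC[C:5]#[C:7]C>>CC[C:5]1=[C:7](C)[CH:8]=[N:3][CH2:4]1`. The step drawn here, read from left to right, is a 1,3-dipolar cycloaddition of a nitrile ylide to an alkyne.

Which bonds are at stake? C8-C7 and C4-C5 are the two new bonds, and each joins an end of the ylide to an end of the alkyne. What has to be broken? Nothing outright: as drawn, neither molecule loses a bond. C7-C5 stays in place and changes its drawn order: it is a triple bond in the alkyne and a double bond in the product.

Now take the molecules one at a time. What is the ylide? It is a chain of three heavy atoms. C8 is a carbon with one hydrogen on it, tied by a triple bond to N3. N3 carries a formal positive charge and has C4 as its other neighbour. C4 is a methylene end with a formal negative charge.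

And the alkyne? It is a chain of five carbons with the triple bond inside the chain. C5 carries an ethyl group and C7 a methyl group, and neither of these two atoms carries a hydrogen.

Which end meets which? Follow the labels: C8 bonds to C7, the carbon with the methyl group, and C4 bonds to C5, the carbon with the ethyl group.

What comes out? The product is a neutral five-membered ring with one nitrogen in it. Walk round it and you pass C5, C7, C8, N3 and C4, and then you are back at C5. C5 and C7 share the carbon-carbon double bond of the ring, with the ethyl group still on C5 and the methyl group still on C7. C8 keeps its hydrogen and is doubly bonded to N3, where the ylide has a triple bond. C4 keeps its two hydrogens and stands in the ring between N3 and C5. The formal charges on N3 and C4 are gone.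

Counted from the complex of the two partners, the energies are electronic, at B3LYP-D3(BJ)/def2-SVP in the gas phase; how far a bond has come is measured by the share made of its change in Wiberg bond order from end to end of the path. The step has a barrier of 13.6 kcal/mol and a reaction energy of -83.7 kcal/mol. The saddle point in numbers: C8-C7 2.46 Å (bond order 0.21) and C4-C5 2.43 Å (bond order 0.22). On the mean the two forming bonds have come 20% of their way at the saddle point; the 46 steps of its class computed alike show a median of 16%, eight of ten between 14% and 20%: this step lies at the upper edge of that span, within a point of its end. Of these steps the half with a reaction energy of -91.5 kcal/mol or under has its saddle points at a median of 16%, the other half at 17%: within a point of each other: in this class the two halves do not part; this step is of the less downhill half. Its class beside two others computed alike, in the order of their median reaction energies; each gives that median and the median of how far the bonds have come at the saddle points: this step's own class, 46 steps: -91.5 kcal/mol, 16%; 209 steps of the kind a four-electron ring opening of a 2H-oxete: -27.6 kcal/mol, 48%; 210 steps of the kind a Diels-Alder reaction of an azine with an alkene: -7.0 kcal/mol, 42%. Eight of ten or more of the steps of this step's class keep within 4 points of its median; allow for as much on a next step of the class. At the more reliable ωB97M-V/def2-TZVP the median reaction energy for the Diels-Alder reaction of an azine with an alkene would be about -13 kcal/mol in place of -7.0 kcal/mol.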